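What did the forecaster have in front of it? The drawn structures, the list of bonds that change, the shape asked for. It had no number of any kind. I put myself in the same seat and start from the drawing.

The reactant is `CCC(=O)/[CH:8]=[CH:3]/[O:4][CH2:6]/[CH:2]=[CH:7]/C`. I walk along the chain. C8 is double-bonded to C3. C3 carries the ether oxygen O4. O4 is tied to the methylene C6. C6 leads to C2, and C2 is double-bonded to C7, which bears a methyl group. C8 bears the propanoyl group. The product is `CCC(=O)[C@H:8]([C@@H:7](C)[CH:2]=[CH2:6])[CH:3]=[O:4]`. I compare the two. C8-C7 forms. O4-C6 breaks. C3-O4 rises to a double bond, and so C3 ends as an aldehyde carbon. C6-C2 rises to a double bond. C8-C3 drops to a single bond, and C2-C7 drops to a single bond. Six atoms take part, so at the saddle point they close a ring of six, a chair, with the enone s-cis.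

Now the forecaster's reasoning, step by step. The forecaster reasoned that the carbonyl on C8 would steady the starting material somewhat through its conjugation with the ether oxygen. It thought that the same carbonyl should help even more at the top, where negative character was expected to build on the oxygen-bearing fragment. On balance the forecaster expected a barrier below that of an unsubstituted allyl vinyl ether. The methyl group on C7 was thought to count for roughly nothing either way. Locking the chain into the chair was expected to add somewhat to the free energy. For the geometry, the forecaster argued that polarisation would stretch both partial bonds. It expected bond making and bond breaking to be about equally advanced, so the transition state should be central.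

I commit to that and turn to the optimised saddle point. I take the geometry before any energy. It has a single imaginary frequency of 373i cm-1, and the path runs in one stage. The new carbon-carbon contact comes out with C8-C7 at 2.41 Å at the transition state. On that distance, the forecast of 2.30 Å for C8-C7 came out 0.11 Å too short, which counts as a hit. Next, the ether link. In the starting minimum I find O4-C6 at 1.44 Å at the reactant end of the path. At the top the calculation has O4-C6 at 2.00 Å at the transition state. The forecast of 1.95 Å for O4-C6 came out 0.05 Å too short, which counts as a hit.

How far have the two bonds come? A convention is needed here: charges are IAO charges and bond orders are Wiberg bond orders in the IAO basis, at B3LYP-D3(BJ)/def2-SVP. The saddle point shows a bond order of 0.26 for C8-C7 at the transition state and a bond order of 0.36 for O4-C6. In terms of progress, C8-C7 has made 27% of its change in bond order, and O4-C6 has made 61% of its change in bond order. Bond breaking is thus further along than bond making, against the forecaster's guess that the two would be about equally advanced. For the pair, the two forming and breaking bonds have made 44% of their change in bond order on average. As to where the saddle point lies on the path, the blind forecast that the transition state would be central holds: the saddle point is central.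

I also look at the oxygen. Its charge is -0.30 e on O4 at the reactant end of the path and -0.42 e on O4 at the transition state.

What remains is the height. The convention comes once: barriers are counted from the minimum at the reactant end of the path; unless something else is named they are given in free energy (harmonic, 1 atm), in the gas phase, at ωB97M-V/def2-TZVP//B3LYP-D3(BJ)/def2-SVP. The product side is settled quickly, with a reaction energy in free energy (harmonic, 1 atm) between the minima at the two ends of the path at ωB97M-V/def2-TZVP//B3LYP-D3(BJ)/def2-SVP in the gas phase that comes to -10.8 kcal/mol. At the level of the geometry itself I find a 27.4 kcal/mol barrier in free energy (harmonic, 1 atm) above the minimum at the reactant end of the path at B3LYP-D3(BJ)/def2-SVP in the gas phase. The reference calculation yields a 32.4 kcal/mol barrier in free energy (harmonic, 1 atm) above the minimum at the reactant end of the path at ωB97M-V/def2-TZVP//B3LYP-D3(BJ)/def2-SVP in the gas phase. Concerning this climb, the blind forecast of 26.0 kcal/mol for the barrier in free energy (harmonic, 1 atm) above the minimum at the reactant end of the path at ωB97M-V/def2-TZVP//B3LYP-D3(BJ)/def2-SVP in the gas phase came out 6.4 kcal/mol too low.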